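In `C[C-:1]=[N+:3]=[C:5]=O.C=[CH:7]N>>C=[C:7](N)[C:5](=O)/[N:3]=[CH:1]/C`, a methyl group sits on C1 and an amino group on C7. The steps of one class all share one pattern of changing bonds between the same elements; in this step a carbon-carbon bond forms, a carbon-hydrogen bond forms, a carbon-hydrogen bond breaks and a carbon-nitrogen double bond becomes a single bond; the members are steps that start from two molecules, taken from a public data set and computed anew. The class takes in which changing bonds share an atom and leaves out all else in a structure; in size the members go up to 9 non-hydrogen atoms.

What are the two molecules? One is an open chain of double bonds that runs from C1 through N3 and C5 to an oxygen atom. C1 bears the methyl group and a formal negative charge, N3 bears a formal positive charge, and C5 stands between N3 and the oxygen atom, with a double bond to each. The other molecule is a small amine: C7 bears the amino group and H7, and a double bond joins it to a methylene end.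

Which bonds change? H7 passes from C7 to C1: C7-H7 breaks and C1-H7 forms. C5-C7 is a new bond, and it joins the two molecules into one. C5-N3 drops to a single bond. At the saddle point the reacting atoms C1, N3, C5, C7 and H7 form a ring of five atoms.

What is new in the product? C7 bears C5 in place of H7, C1 bears the former H7 beside its methyl group, and the formal charges are gone.

Counted from the separated molecules: electronic energies, gas phase, geometries from B3LYP-D3(BJ)/def2-SVP throughout. This step's barrier is 4.4 kcal/mol at B3LYP-D3(BJ)/def2-SVP and 11.1 kcal/mol at ωB97M-V/def2-TZVP: it moves by +6.7 kcal/mol. In its class, 54 steps computed alike, the same change comes to +3.3 kcal/mol in the median and to between +0.2 kcal/mol and +5.4 kcal/mol in eight of ten: this step lies over the upper end of that span. Take the barrier at B3LYP-D3(BJ)/def2-SVP of a next step computed alike and add the median of its class; the barrier at ωB97M-V/def2-TZVP should lie within 3.1 kcal/mol of that: the sum lay that near in eight of ten or more of the steps counted. Left as it stands, this step's 4.4 kcal/mol at B3LYP-D3(BJ)/def2-SVP lies 6.7 kcal/mol from its barrier at ωB97M-V/def2-TZVP; once the median is added the distance is 3.4 kcal/mol (the sum: 7.7 kcal/mol): outside the allowance. This step is itself among the 54 steps counted.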